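Good morning, and eyes on the board: two drawings today. Look at `C[C:8](N[N:11](C)[C:9]#N)=[O:6]>>C[C:8]1([O:6][C:9]#N)N[N:11]1C`, which we call the first reaction, and then at `C=[CH:14][CH:2](C(C)[C:13](O)=[O:5])[OH:3]>>C=[CH:14][C:13](O)(C(C)[CH:2]=[O:3])[OH:5]`, the second reaction. You have no program in front of you, only these two lines, and they hold plenty. Read them atom by atom, and let the labels show you which atoms react.

Start with the first reaction. What goes in? One neutral molecule, and you can walk along it from one end to the other. A methyl group sits on C8, and C8 carries a double bond to O6: that is an acetyl group. C8 is also bonded to a nitrogen bearing one hydrogen, and that nitrogen is bonded in turn to N11. N11 carries a methyl group of its own and the cyano group, whose carbon is C9. So you have two nitrogens in a chain, with an acetyl group at one end and a cyano group at the other. In the reactant, O6 and C9 are linked through C8, the unlabelled nitrogen and N11, a path of four bonds.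

Now the changes. N11-C8 forms, and a ring closes: C8, the nitrogen with its hydrogen, and N11 make a ring of three atoms in the product. N11-C9 breaks, and the cyano group comes off nitrogen. C9-O6 forms, and the cyano group now sits on oxygen. C8-O6 drops to a single bond. Count them: two bonds form, one bond breaks, and one double bond becomes a single bond. The reacting atoms C8, O6, C9 and N11 form a ring of four atoms at the transition state. Look also at what stays put: the hydrogen on the unlabelled nitrogen is still there in the product, and both methyl groups keep their places. What is there at the end that was not there at the start? A carbon, C8, with four single bonds: to its methyl group, to the ring nitrogen with the hydrogen, to N11, and to O6, which now carries the cyano group.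

All barriers here stand at ωB97M-V/def2-TZVP on geometries from B3LYP-D3(BJ)/def2-SVP in the gas phase; each barrier is counted from the minimum at the reactant end of the path. Zero-point and thermal terms come from a frequency calculation at B3LYP-D3(BJ)/def2-SVP, at 298.15 K. From electronic energy to free energy, the first reaction's barrier in kcal/mol reads 74.2 (electronic energy), 73.3 (zero-point energy added), 72.4 (enthalpy), 75.0 (free energy, harmonic, 1 atm), 74.4 (free energy, low modes after Grimme, 1 M).

Turn to the second reaction, again one neutral molecule. Its chain starts at a vinyl group, whose inner carbon is C14. C14 is bonded to C2, and C2 bears a hydrogen and the hydroxyl group made of O3 and H3. Next along the chain comes a carbon with a methyl group and a hydrogen, and that carbon carries a carboxylic acid group: C13, with a hydroxyl group and a double bond to O5. In the reactant, C13 and C14 are linked through C2 and the carbon with the methyl group, a path of three bonds.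

Six changes are drawn here. C2-C14 breaks and C13-C14 forms: the vinyl group leaves C2 and lands on C13. O3-H3 breaks and O5-H3 forms: the hydrogen passes from O3 to O5. C2-O3 rises to a double bond, and C13-O5 drops to a single bond. Walk round the reacting atoms and you meet C14, C2, O3, H3, O5 and C13, a ring of six atoms at the transition state, with the hydrogen as one of its members. The product has an aldehyde group at C2, where the alcohol stood, and C13 now holds the vinyl group, two hydroxyl groups and the carbon with the methyl group. That carbon stands between C2 and C13 from start to finish.

The barrier of the second reaction, kind by kind, in kcal/mol: 74.5 (electronic energy), 70.5 (with zero-point energy), 70.2 (enthalpy), 71.6 (free energy, harmonic, 1 atm), 71.2 (free energy, low modes after Grimme, 1 M). From 1 atm to 1 M neither free-energy barrier moves: in each reaction one species becomes one saddle point. The low modes' treatment after Grimme moves the first reaction's barrier by -0.6 and the second's by -0.4 kcal/mol in the last step, apart from the standard state.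

In each drawing, a carbon-oxygen double bond of the reactant drops to a single bond, and the oxygen of that double bond takes up a new bond. In each, a group travels from one atom to another and arrives intact: the cyano group keeps its triple bond in the first reaction, the vinyl group its double bond in the second. Each product is an isomer of its reactant. The drawings part ways as well. The cyano group leaves a nitrogen and arrives on an oxygen, while the vinyl group leaves one carbon and arrives on another. The first reaction closes a ring of three atoms in its product, and the second reaction's product is an open chain, like its reactant. The first reaction's product holds no carbonyl group at all, whereas the second reaction's product still has one. The first reaction's molecule has three nitrogens and one oxygen; the second reaction's has three oxygens and no nitrogen. In the first reaction every hydrogen stays on its atom, and in the second one hydrogen travels. Count the bonds to hydrogen on each drawing and you reach seven for the reactant of the first reaction and ten for the reactant of the second.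

Side by side on the board, one or more of the bonds that form or break in the second reaction end at a hydrogen atom, in the first reaction none does; both start from one molecule and end as one; the two are paired because their electronic barriers lie within 5.0 kcal/mol, their heavy atoms within three, they share no molecule and are not of one class. The two barriers, within 1.0 kcal/mol of each other in electronic energy, lie 3.2 kcal/mol apart in free energy (low modes after Grimme, 1 M), the first reaction's the higher. Zero-point energy changes the first reaction's barrier less the second's by +3.1, the step to enthalpy by -0.6, the step to free energy by +1.2 and the last step by -0.2 kcal/mol: +3.5 kcal/mol in all, from -0.3 kcal/mol in electronic energy to +3.2 kcal/mol in free energy (low modes after Grimme, 1 M); a plus raises the first reaction's barrier against the second's. Of the four steps zero-point energy moves the gap most; that step leads in 74 of every 100 pairs of this kind (a hydrogen at the changing bonds in one reaction alone; both from one molecule to one) drawn as this one is, computed alike, in which one step leads at all; zero-point energy and the step to enthalpy pull against each other. Zero-point energy shifts the second reaction's barrier by -4.0 and the first reaction's by -0.9 kcal/mol; 3.1 kcal/mol lies between the two steps, and the lower one is the second reaction's.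

The bond O3-H3, which breaks, is the hydroxyl bond on C2 of the second reaction, at the carbon that bears the vinyl group in the reactant as drawn. Above 2,500 cm-1 the first reaction has seven modes in the reactant and seven at the saddle point, the second ten and nine; in both the first count equals the number of bonds to hydrogen atoms; the second reaction has one such mode fewer at its saddle point and one bond to hydrogen that breaks, O3-H3; the first reaction has none fewer and none that breaks. Split the hydrogen stretches from everything else, and the modes above 2,500 cm-1 move the first reaction's barrier by +0.1 and the second's by -5.4 kcal/mol: the second reaction's part is the lower by 5.5 kcal/mol; all other modes together move the first's by -1.0 and the second's by +1.4 kcal/mol. For the two reactions on the board, as in 79 of 100 pairs of this kind, the reaction with a hydrogen among the atoms whose bonds form or break has the lower zero-point step; this share is counted over all pairs of the kind, and asks only which zero-point step is the lower. The modes above 2,500 cm-1 are the stretches of the bonds to hydrogen; in the second reaction the hydrogen whose bond breaks has no such stretch at the saddle point, and that stretch's zero-point energy comes off the barrier; the modes above 2,500 cm-1 put 5.5 kcal/mol between the two zero-point steps, and all other modes together take back 2.4 kcal/mol of it.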